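`[CH:4]#[N+:9][NH-:8].CC(=O)N[CH:6]=[CH2:5]`

Bonds to make: C4-C6 and N8-C5, in `[CH:4]#[N+:9][NH-:8].CC(=O)N[CH:6]=[CH2:5]>>CC(=O)N[C@H:6]1[CH:4]=[N:9][NH:8][CH2:5]1`. The step drawn here, read from left to right, is a 1,3-dipolar cycloaddition of a nitrile imine to an alkene. Nothing drawn breaks outright: C6-C5 drops to a single bond, and C4-N9 is triple on the left and double on the right. On the left stands the nitrile imine, a chain of three heavy atoms: C4 with one hydrogen, triply bonded to N9, which carries the formal plus charge, then N8 with one hydrogen and the formal minus charge. Its partner is the alkene, a vinyl unit on the nitrogen of an acetamide: C5 is the methylene end with two hydrogens, and C6 has one hydrogen and that amide nitrogen. On the right stands one neutral molecule, a five-membered ring of C6, C4, N9, N8 and C5. The amide nitrogen sits on C6, now a stereocentre, drawn as a single enantiomer. The comparison is of electronic energies in the gas phase; only the level of the energy changes: the geometries are those of B3LYP-D3(BJ)/def2-SVP; by reaction energy is meant the difference between the separate, relaxed molecules of the two sides. The reaction energy of this step is -58.3 kcal/mol at B3LYP-D3(BJ)/def2-SVP, -64.3 kcal/mol at ωB97M-V/def2-TZVP: the reaction energy shifts by -6.0 kcal/mol. In this class, with 323 steps counted, the same change of level shifts the reaction energy by -5.1 kcal/mol in the median, by -6.4 kcal/mol to -2.9 kcal/mol in eight of ten; this step, one of those counted, lies inside that span. Given a further step of the class, take 5.1 kcal/mol off the value at B3LYP-D3(BJ)/def2-SVP, and the result estimates its reaction energy at ωB97M-V/def2-TZVP, allowing 2.2 kcal/mol, that span's farthest reach from its median; the margin tells how well the one level can stand in for the other in this class, not how accurate either is. This step by the rule: -58.3 kcal/mol less 5.1 kcal/mol comes to -63.4 kcal/mol, against -64.3 kcal/mol at ωB97M-V/def2-TZVP; the difference, 0.9 kcal/mol, is inside the margin.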